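`C=CC[N+:8](=[CH2:6])[O-:7].C[C:3]#[CH:1]>>C=CC[N:8]1[CH2:6][CH:1]=[C:3](C)[O:7]1`

`CC[N+:8](=[CH2:6])[O-:7].C[C:3]#[CH:1]>>CC[N:8]1[CH2:6][CH:1]=[C:3](C)[O:7]1`

The two reactions shown share their class: either one, taken from left to right as drawn, is a 1,3-dipolar cycloaddition of a nitrone to an alkyne.

The allyl member and the ethyl member share one alkyne and one nitrone core. On the left-hand side of each stand two separate molecules: the alkyne, with a methyl group on C3 and a hydrogen on C1, and the nitrone, in which N8 carries a positive formal charge, is double-bonded to the methylene carbon C6 and is singly bonded to O7, which carries a negative formal charge. On the right-hand side of each stands one molecule with no formal charges and a ring of five atoms: N8, C6, C1, C3 and O7. The new bonds are C6-C1 and O7-C3. C6-N8 drops to a single bond, and C1-C3 drops to a double bond. The one changed group sits on N8, an atom whose bonds change, on both sides: an allyl group in the allyl member, an ethyl group in the ethyl member.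

The structures of reactants and products were optimised once, at B3LYP-D3(BJ)/def2-SVP, and both levels use them; a reaction energy is, for both members, the difference between the separate, relaxed molecules of the two sides, left-hand side subtracted from right-hand side; gas phase and electronic energy are common to the four reaction energies; a difference of 1.0 kcal/mol or less is too close to call; above that, the lower reaction energy is the more negative or less positive one.

At B3LYP-D3(BJ)/def2-SVP the reaction energy of the allyl member is -51.6 kcal/mol and that of the ethyl member -50.6 kcal/mol, 1.0 kcal/mol from each other: no lower member is named.

The reaction energies at ωB97M-V/def2-TZVP are -52.6 kcal/mol (the allyl member) and -51.5 kcal/mol (the ethyl member): a difference of 1.1 kcal/mol, and the allyl member lies lower.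

Run the ethyl member's reaction forwards and the allyl member's backwards, on paper: the energy of that exchange is the ethyl member's reaction energy less the allyl member's.

From B3LYP-D3(BJ)/def2-SVP to ωB97M-V/def2-TZVP, -1.0 kcal/mol is the shift of the allyl member's reaction energy and -0.9 kcal/mol that of the ethyl member's; the difference between the two changes by 0.1 kcal/mol, from +1.0 kcal/mol to +1.1 kcal/mol.

For 293 counted pairs from 297 reactions of the class, one reaction energy shifts by 0.9 kcal/mol and a pair's difference by 0.7 kcal/mol (median sizes); in eight pairs out of ten the difference changes by 1.9 kcal/mol at most; for the 188 pairs that can be ranked at B3LYP-D3(BJ)/def2-SVP, the ranking at ωB97M-V/def2-TZVP is the same in 174, reversed in none and too close to call in 14; the pairs counted for the class include this pair.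

Given a further pair from this class, the difference at B3LYP-D3(BJ)/def2-SVP serves as the estimate at ωB97M-V/def2-TZVP, to within 1.9 kcal/mol eight times out of ten; in 174 of the 188 ranked pairs the lower member stays the same; single reaction energies are shifted more, but less than twice as much: 0.9 kcal/mol against 0.7 kcal/mol in the median; the 1.9 kcal/mol reflects how the differences scatter, not how accurate either level is.

This pair: a change of 0.1 kcal/mol in the difference, within the 1.9 kcal/mol that covers eight pairs in ten; the call is too close at B3LYP-D3(BJ)/def2-SVP; at ωB97M-V/def2-TZVP the lower reaction energy belongs to the allyl member.

How often such an estimate holds was counted on some computed cases of the class; for further cases it may hold less often.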